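`CC(=O)[C:2](C)=[N+:1]=[N-:3].[CH2:4]=[CH2:5]`

Notes to self on this one. The carbon end of the diazo unit, C2, carries two groups: a methyl group and an acetyl group, whose carbonyl carbon is bonded straight to C2. Bonded to C2 is N1, the central nitrogen, with a formal plus charge, and beyond it N3, the terminal nitrogen, with a formal minus charge. The partner is plain ethene: C4 and C5 are two methylene ends joined by a double bond, with no substituent on either.

The step as drawn: `CC(=O)[C:2](C)=[N+:1]=[N-:3].[CH2:4]=[CH2:5]>>CC(=O)[C@@:2]1(C)[N:1]=[N:3][CH2:5][CH2:4]1`

Now I go through it atom by atom. C2 picks up C4 and N3 picks up C5, so the two ends of the chain C2, N1, N3 close onto the two ends of ethene. Swap C4 and C5 and the drawn product is the same, so there is one way of pairing the ends to draw. In the product C2 has four single bonds: to the methyl group, to the acetyl carbon, to N1 and to C4. That makes C2 a stereocentre, and the product is drawn with one configuration there. The carbonyl group is drawn the same on both sides. N1 now has C2 and N3 as neighbours, and N3 has N1 and C5. Both formal charges are gone, and the product is a neutral five-membered ring, running C2, N1, N3, C5, C4 and back to C2, with a nitrogen-nitrogen double bond inside it.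

Two bonds form in the same step, C2-C4 and N3-C5, and no bond breaks outright. At the transition state the reacting atoms form a ring of five atoms, and the acetyl carbonyl group is s-trans to the reacting C2-N1 double bond.

No structure was relaxed in a solvent: each number there rests on single points at the gas-phase geometries and is set against the gas phase; energies are electronic, at B3LYP-D3(BJ)/def2-SVP, the barrier counted from the complex of the two partners; 0.5 kcal/mol or less counts as about the same. The calculation gives a barrier of 17.4 kcal/mol in the gas phase. In acetonitrile the conductor-like model raises the barrier by 0.5 kcal/mol and SMD lowers it by 0.4 kcal/mol: both count as about the same as in the gas phase. In toluene the conductor-like model raises the barrier by 0.2 kcal/mol and SMD lowers it by 0.3 kcal/mol: both count as about the same as in the gas phase. In the conductor-like model the barrier comes out about the same in acetonitrile and in toluene: 0.3 kcal/mol apart. The charges are IAO charges. The labelled atoms are C2, N1 and N3 of the diazo unit and C4 and C5 of ethene: C2-C4 and N3-C5 form, C2-N1 drops to a single bond, C4-C5 drops to a single bond, and N1-N3 is drawn as a double bond on both sides. At the transition state the labelled atoms bear 0.23 e less charge, signs aside, than at the reactant end of the path. Of every 100 steps computed alike whose labelled atoms bear over 0.10 e less charge, signs aside, at the transition state, acetonitrile in the conductor-like model lowers the barrier in 31, leaves it about the same in 36 and raises it in 33: this step is one of the 36 with about the same barrier; in SMD acetonitrile leaves this step's barrier about the same.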